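Which bonds change, and between which named atoms, in the reaction `CC[C:1](=[CH2:2])/[CH:6]=[CH:8]\[CH:11]=[CH:4]/[CH3:5]>>CC/[C:1]([CH3:2])=[CH:6]/[CH:8]=[CH:11]\[CH:4]=[CH2:5]`?

C1 bears an ethyl group and is joined by a double bond to C2, a methylene end. C5 is a methyl group on C4, at the other end of an open chain of seven carbons: C2, C1, C6, C8, C11, C4, C5. The reactant is a triene with double bonds C1-C2, C6-C8 and C4-C11, which alternate with the single bonds C1-C6, C8-C11 and C4-C5. C6-C8 is drawn cis, with C1 and C11 on the same side, and C4-C11 is drawn cis, with C8 and C5 on the same side.

The step drawn here, read from left to right, is a [1,7]-sigmatropic hydrogen shift.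

The atom that changes place is H5, which starts on C5 and ends on C2, the two ends of the chain. The H5-C5 bond breaks and the H5-C2 bond forms. Each of the six carbon-carbon bonds between these two ends changes its order. C5-C4 rises to a double bond, C4-C11 drops to a single bond, C11-C8 rises to a double bond, C8-C6 drops to a single bond, C6-C1 rises to a double bond, and C1-C2 drops to a single bond. No carbon-carbon bond forms or breaks, so the chain keeps its seven carbons, and the ethyl group stays on C1. New in the product are a methylene end at C5 and a methyl group at C2, so C1 now bears methyl and ethyl groups and a double bond to C6, drawn with C2 on the same side as C8.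

Counted from the reactant at its lowest located minimum; in this class one molecule passes through the saddle point; all at B3LYP-D3(BJ)/def2-SVP in the gas phase, the geometries and harmonic frequencies too.

The energy that vibrations keep at absolute zero, the zero-point energy, differs between starting point and saddle point: that difference is added.

19.7 kcal/mol in electronic energy, 17.0 kcal/mol with zero-point energy: a correction of -2.7 kcal/mol.

333 reactions of the class are counted: their median correction is -2.6 kcal/mol, and four of five run from -3.0 kcal/mol to -2.2 kcal/mol.

Among these reactions a correction of -2.6 kcal/mol brought the electronic barrier to the one with zero-point energy, within a margin of 0.4 kcal/mol, in at least four cases in five.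

19.7 kcal/mol less 2.6 kcal/mol leaves 17.1 kcal/mol; computed: 17.0 kcal/mol; the gap, 0.1 kcal/mol, lies inside the margin.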